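Let us draw the two reactions side by side. On the board stand the chloro furan, `Cl[c:4]1[cH:7][cH:3][cH:1]o1`, and the ethyl furan, `CC[c:4]1[cH:7][cH:3][cH:1]o1`, and each meets the same partner, `N#C/[CH:6]=[CH:9]/C#N`. Both furans carry their group on C4, a ring carbon next to the oxygen. C1, the other carbon beside the oxygen, carries a hydrogen. C6 and C9 each hold a cyano group. Two bonds form in this step, C4-C6 and C1-C9, and the reacting atoms make a ring of six atoms at the transition state. C6-C9 drops to a single bond and C7-C3 rises to a double bond. The one change we have made sits directly on an atom that gains a bond.

What should such a group do? From the structures alone, one would expect the two cyano groups to make the furan the partner that supplies electrons. The forecaster reasoned that the barrier would fall as the furan became richer in electrons. It argued that the ethyl group would act as a plain alkyl donor. It reasoned that the chlorine would pull density out of the ring, and that its weak lone-pair donation would fail to compensate. The forecaster expected the ethyl furan to have the lower barrier. The forecaster reasoned that the reactive dienophile would compress the effect of the group, and it guessed a figure for the gap.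

Before any energy, we agree on terms: the level is ωB97M-V/def2-TZVP//B3LYP-D3(BJ)/def2-SVP in the gas phase and the energies are given in electronic energy, unless something else is named; a barrier is counted from the separated molecules. As for the direction of the effect, the blind forecast that the ethyl member would have the lower barrier holds: the barrier in electronic energy above the separated molecules at ωB97M-V/def2-TZVP//B3LYP-D3(BJ)/def2-SVP in the gas phase for the chloro member, 15.4 kcal/mol, is higher than that for the ethyl member, 12.7 kcal/mol. The blind forecast of 1.5 kcal/mol for the gap by which the ethyl member would lie below the other, both barriers taken in electronic energy above the separated molecules at ωB97M-V/def2-TZVP//B3LYP-D3(BJ)/def2-SVP in the gas phase, came out 1.2 kcal/mol too small, which counts as a hit. Between the two members, the barrier in electronic energy above the separated molecules at ωB97M-V/def2-TZVP//B3LYP-D3(BJ)/def2-SVP in the gas phase of the chloro member lies 2.7 kcal/mol above that of the ethyl member.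

Now we look at each transition state. By bond order is meant the Wiberg bond order in the IAO basis, at B3LYP-D3(BJ)/def2-SVP. The change sits on C4, and our question goes to C4-C6 and then to C1-C9 at the other end of the diene. For the chloro member, C4-C6 at the transition state of the chloro member, 2.11 Å, and C1-C9, 2.09 Å, are about the same. Turning to the ethyl member, C4-C6 at the transition state of the ethyl member, 2.10 Å, and C1-C9, 2.09 Å, are about the same. How far has each bond come? At the transition state of the chloro member, C1-C9 and C4-C6 are about equally far along, and C1-C9 and C4-C6 are about equally far along at the transition state of the ethyl member. Setting the members side by side, the two members are about the same in the C4-C6 distance, the C1-C9 distance, the mean share of their change in bond order that the two forming bonds have made and the synchronicity, all at the transition state. As for the place of this point on the path, the transition state is central in both members.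

Where does the step end? The chloro member closes to `N#C[C@@H]1[C@H]2C=C[C@](Cl)(O2)[C@H]1C#N` and the ethyl member to `CC[C@@]12C=C[C@@H](O1)[C@@H](C#N)[C@@H]2C#N`, each with an oxygen bridge. The reaction energy in electronic energy between the separate, relaxed molecules of the two sides at ωB97M-V/def2-TZVP//B3LYP-D3(BJ)/def2-SVP in the gas phase for the ethyl member, -16.9 kcal/mol, and that for the chloro member, -16.3 kcal/mol, are about the same. The last thing for the board is the barrier once more. The barrier in electronic energy above the separated molecules at B3LYP-D3(BJ)/def2-SVP in the gas phase for the chloro member, 13.4 kcal/mol, is higher than that for the ethyl member, 11.3 kcal/mol.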